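Look with me at what sits on the reacting atoms in `C[Si](C)(C)[N:2]=[N+:9]=[N-:5].C[C:1](C=O)=[CH2:7]>>C[Si](C)(C)[N:2]1[N:9]=[N:5][C@:1](C)(C=O)[CH2:7]1`. As drawn, from left to right, this step is a 1,3-dipolar cycloaddition of an azide to an alkene. What do you see at the azide? On the left stands trimethylsilyl azide, a chain of three nitrogens: N2 carries the trimethylsilyl group through its bond to silicon, N9 in the middle has the formal positive charge, and N5 at the end has the formal negative charge. And the alkene? It is an unsaturated aldehyde, methacrolein, whose double bond runs between C7 and C1. C7 is a methylene end with two hydrogens, and C1 carries a methyl group and the formyl group. On the right stands one molecule, a five-membered ring of three nitrogens and two carbons. Which bonds are new? N2-C7 forms, and N5-C1 forms. What happens to the old double bonds? N2-N9 drops to a single bond, and C7-C1 drops to a single bond. What do you find at the ring atoms of the product? N2 has silicon, N9 and C7 as neighbours, and neither N9 nor N5 bears a formal charge. C1 has four different neighbours, the methyl group, the formyl group, N5 and C7, and the product is drawn with one configuration at that centre. A reaction energy is the difference between the separate, relaxed molecules of the two sides; all energies are electronic energies in the gas phase; the geometries come from B3LYP-D3(BJ)/def2-SVP and stay the same at both levels. From B3LYP-D3(BJ)/def2-SVP to ωB97M-V/def2-TZVP this step's reaction energy goes from -17.2 kcal/mol to -20.4 kcal/mol: the reaction energy shifts by -3.2 kcal/mol. For this class (636 counted steps), the shift has a median of -2.8 kcal/mol, eight of ten from -3.9 kcal/mol to -1.6 kcal/mol; this step, one of those counted, lies inside that span. Given a further step of the class, take 2.8 kcal/mol off the value at B3LYP-D3(BJ)/def2-SVP, and the result estimates its reaction energy at ωB97M-V/def2-TZVP, usually to within 1.2 kcal/mol (how far the span above reaches from its median); such a margin covers the move from one level to the other and says nothing of the error left at the second. On this step: -17.2 kcal/mol less 2.8 kcal/mol gives -20.0 kcal/mol; at ωB97M-V/def2-TZVP the calculation gives -20.4 kcal/mol, a gap of 0.4 kcal/mol, inside the margin.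

How often such an estimate holds was counted on some computed cases of the class; for further cases it may hold less often.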